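The ring of atoms in which the bonds change belongs to the saddle point of this step: `CCC/[CH:2]=[CH:6]/[CH2:9][O:4][C:7]#[N:3]>>CCC[C@H:2]([CH:6]=[CH2:9])[N:3]=[C:7]=[O:4]`. At the transition state the reacting atoms form a ring of six atoms, with C2, C6, C9, O4, C7 and N3 taken in turn around it. The reactant, `CCC/[CH:2]=[CH:6]/[CH2:9][O:4][C:7]#[N:3]`, is an open chain. A propyl group stands on C2, and C2 is joined by a double bond to C6. C6 carries the methylene carbon C9, and C9 is bonded to the oxygen O4. O4 holds the cyano group, in which C7 is triply bonded to the terminal nitrogen N3. N3 and C2 stand at the two ends of this stretch of atoms, and they are the pair that is bonded in the product, `[CH2:9]=[CH:6][C@@H:2](CCC)[N:3]=[C:7]=[O:4]`. N3-C2 forms, so C2 carries the propyl group, one hydrogen, C6 and the nitrogen. With four different groups on it, C2 is a stereocentre in the product as drawn. O4-C9 breaks, so the oxygen stays on C7 alone and C9 becomes a terminal methylene. The alkene shifts along the chain: C6-C2 drops to a single bond and C9-C6 rises to a double bond, which leaves a vinyl group on C2. At the other end of the stretch, C7-O4 rises to a double bond, and N3-C7 goes from a triple bond in the reactant to a double bond in the product. The unit of oxygen, carbon and nitrogen stays intact: it is attached through O4 at C9 in the reactant and through N3 at C2 in the product, where C7 is doubly bonded to both of its neighbours. No atom carries a formal charge in either structure as drawn. Energies are electronic, at B3LYP-D3(BJ)/def2-SVP; the barrier is counted from the minimum at the reactant end of the path; each number in a solvent rests on single points at the gas-phase geometries and is set against the gas phase; 0.5 kcal/mol or less counts as about the same. The calculation gives this step a barrier of 13.3 kcal/mol in the gas phase. In acetonitrile the conductor-like model lowers the barrier by 1.2 kcal/mol and SMD lowers it by 1.6 kcal/mol. In toluene the conductor-like model lowers the barrier by 0.6 kcal/mol and SMD lowers it by 0.8 kcal/mol. Of the two solvents in the conductor-like model, acetonitrile gives the lower barrier, by 0.6 kcal/mol. The charges are IAO charges. The labelled atoms as drawn are the alkene carbons C2 and C6, the methylene carbon C9, the oxygen O4, and the carbon C7 and nitrogen N3 of the cyano group; at them N3-C2 forms, O4-C9 breaks, and C7-O4, C9-C6, N3-C7 and C6-C2 change their bond order. The labelled atoms bear 0.26 e more charge, whatever its sign, at the transition state than at the reactant end of the path. Take 100 steps computed alike whose labelled atoms bear over 0.10 e more charge, signs aside, at the transition state: acetonitrile in the conductor-like model lowers the barrier in 64 of them, leaves it about the same in 20 and raises it in 16; this step is among the 64 with the lower barrier; in SMD acetonitrile lowers this step's barrier.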